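`C#[C:4][C:5](N)=O.C/[CH:9]=[CH:8]\N`

Two bonds have to be made, C8-C5 and C9-C4, and one has to be broken, C5-C4, in the reaction as drawn: `C#[C:4][C:5](N)=O.C/[CH:9]=[CH:8]\N>>C#[C:4][CH:9](C)[CH:8](N)[C:5](N)=O`. This step is classed by the bonds that change in it: two carbon-carbon bonds form, a carbon-carbon bond breaks and a carbon-carbon double bond becomes a single bond; the other members are steps that start from two molecules, taken from a public data set and computed anew, that share this pattern. For the class it counts which bonds change and which of them share an atom, nothing else in the molecules; no member has more than 10 non-hydrogen atoms.

One molecule, `C#[C:4][C:5](N)=O`, is propiolamide, a three-carbon chain with a terminal triple bond. C4 is the inner alkyne carbon, tied by the triple bond to the end carbon, which carries one hydrogen, and by a single bond to C5. C5 is the amide carbon: it bears a doubly bonded oxygen and an amino group. The other molecule, `C/[CH:9]=[CH:8]\N`, is an enamine whose two alkene carbons are C8 and C9. C9 bears a methyl group and one hydrogen; C8 bears an amino group and one hydrogen, and the methyl and amino groups are drawn cis across the double bond. C5-C4 breaks, which parts the alkyne carbon from the amide carbon. C5 finds its new partner in C8, C4 finds its new partner in C9, and C8-C9 drops to a single bond, all in the same step. At the saddle point the reacting atoms C4, C5, C8 and C9 form a ring of four atoms. In the product C9 bears the alkyne through C4, beside its methyl group and hydrogen, and C8 bears the amide through C5, beside its amino group and hydrogen.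

One level throughout, B3LYP-D3(BJ)/def2-SVP, geometries and harmonic frequencies included; 298.15 K, ideal gases at 1 atm each; in this class two molecules meet at the saddle point; each barrier is taken from the separated molecules. Three terms lead from the electronic barrier to the free energy of activation: zero-point energy, thermal enthalpy, and minus the temperature times the entropy, each as a change. For this step the calculation gives 69.4 kcal/mol in electronic energy and 83.3 kcal/mol in free energy: its correction is +13.9 kcal/mol. Two molecules become one unit at the saddle point, so free motion turns into vibration: the entropy term alone comes to +14.4 kcal/mol. 186 steps counted for the class: a median correction of +13.8 kcal/mol, four in five between +12.2 kcal/mol and +15.2 kcal/mol; this step's correction lies inside that range. On a further step of the class add 13.8 kcal/mol to the electronic barrier and keep a margin of 1.6 kcal/mol: that held in at least four of five counted steps. Here: 69.4 kcal/mol plus 13.8 kcal/mol makes 83.2 kcal/mol, against 83.3 kcal/mol computed: 0.1 kcal/mol apart, inside the margin.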